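Let us put the step on the board and read it slowly: `O=[N+]([O-])c1cccc([C:2]2=[CH:3][CH:9]=[CH:5][CH2:6][S:8]2)c1>>O=[N+]([O-])c1cccc([C:2](/[CH:3]=[CH:9]\[CH:5]=[CH2:6])=[S:8])c1`. C2 carries the aryl ring, a phenyl group with a nitro group meta to the point of attachment, and C2 is bonded to S8 in a six-membered ring. The other neighbour of S8 is C6, the one saturated ring carbon, a methylene next to C5.

As drawn, from left to right, this step is a six-electron ring opening of a 2H-thiopyran, in which the bond from sulfur to the saturated ring carbon breaks, to an open-chain thiocarbonyl compound with a cis middle double bond.

Across the arrow we can read each change from the drawing. S8-C6 breaks. S8-C2 rises to a double bond, C6-C5 rises to a double bond, and C9-C3 rises to a double bond. C5-C9 drops to a single bond, and C3-C2 drops to a single bond. The aryl ring stays on C2 throughout, and in the product C2 is the thiocarbonyl carbon.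

Our structures come from one source: the saddle point and the minima on both sides were optimised at B3LYP-D3(BJ)/def2-SVP in the gas phase, and every other level is a single point on those structures. So we have two questions for the board. What barrier does each level give for this one saddle point? And how many kcal/mol separate each of them from the geometry's own level?

The setting, unless another is named: electronic energy, B3LYP-D3(BJ)/def2-SVP, the gas phase, with a barrier measured from the reactant at its lowest located minimum.

We start with the geometry's own level, where the ring opening has a barrier that comes to 26.6 kcal/mol above the reactant at its lowest located minimum, in electronic energy at B3LYP-D3(BJ)/def2-SVP in the gas phase. Next on our list, the ring opening has a barrier that comes to 26.7 kcal/mol above the reactant at its lowest located minimum, in electronic energy at B3LYP/def2-SVP//B3LYP-D3(BJ)/def2-SVP in the gas phase. With another functional on the same basis set, we write down a barrier that comes to 31.0 kcal/mol above the reactant at its lowest located minimum, in electronic energy at PBE0-D3(BJ)/def2-SVP//B3LYP-D3(BJ)/def2-SVP in the gas phase. A third functional comes with two basis sets. With the first of them the calculation has a barrier that comes to 32.2 kcal/mol above the reactant at its lowest located minimum, in electronic energy at M06-2X/6-31G(d)//B3LYP-D3(BJ)/def2-SVP in the gas phase. With the second we write a barrier that comes to 33.0 kcal/mol above the reactant at its lowest located minimum, in electronic energy at M06-2X/def2-TZVP//B3LYP-D3(BJ)/def2-SVP in the gas phase. The last entry in this column is a barrier that comes to 33.7 kcal/mol above the reactant at its lowest located minimum, in electronic energy at ωB97M-V/def2-TZVP//B3LYP-D3(BJ)/def2-SVP in the gas phase.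

Now the other end of the path, the open-chain thiocarbonyl compound. In the same order, we begin with a reaction energy of 15.8 kcal/mol between the reactant and the product, each at its lowest located minimum, in electronic energy at B3LYP-D3(BJ)/def2-SVP in the gas phase. Beside it stands a reaction energy of 14.3 kcal/mol between the reactant and the product, each at its lowest located minimum, in electronic energy at B3LYP/def2-SVP//B3LYP-D3(BJ)/def2-SVP in the gas phase. The entry for the second functional is a reaction energy of 21.1 kcal/mol between the reactant and the product, each at its lowest located minimum, in electronic energy at PBE0-D3(BJ)/def2-SVP//B3LYP-D3(BJ)/def2-SVP in the gas phase. The third functional has a reaction energy of 19.8 kcal/mol between the reactant and the product, each at its lowest located minimum, in electronic energy at M06-2X/6-31G(d)//B3LYP-D3(BJ)/def2-SVP in the gas phase, and on its second basis set we note a reaction energy of 20.4 kcal/mol between the reactant and the product, each at its lowest located minimum, in electronic energy at M06-2X/def2-TZVP//B3LYP-D3(BJ)/def2-SVP in the gas phase. This column closes with a reaction energy of 21.1 kcal/mol between the reactant and the product, each at its lowest located minimum, in electronic energy at ωB97M-V/def2-TZVP//B3LYP-D3(BJ)/def2-SVP in the gas phase.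

That leaves the second question, and we keep to the same order of levels. Taking the first pair, from B3LYP-D3(BJ)/def2-SVP to B3LYP/def2-SVP//B3LYP-D3(BJ)/def2-SVP the barrier, counted from the reactant at its lowest located minimum, moves by 0.1 kcal/mol: the two values count as about the same; both barriers are in electronic energy in the gas phase. For the second functional, from B3LYP-D3(BJ)/def2-SVP to PBE0-D3(BJ)/def2-SVP//B3LYP-D3(BJ)/def2-SVP the barrier, counted from the reactant at its lowest located minimum, rises by 4.4 kcal/mol; both barriers are in electronic energy in the gas phase. For the third functional on its first basis set, from B3LYP-D3(BJ)/def2-SVP to M06-2X/6-31G(d)//B3LYP-D3(BJ)/def2-SVP the barrier, counted from the reactant at its lowest located minimum, rises by 5.6 kcal/mol; both barriers are in electronic energy in the gas phase. On its second basis set, from B3LYP-D3(BJ)/def2-SVP to M06-2X/def2-TZVP//B3LYP-D3(BJ)/def2-SVP the barrier, counted from the reactant at its lowest located minimum, rises by 6.4 kcal/mol; both barriers are in electronic energy in the gas phase. The final entry on the board is this: from B3LYP-D3(BJ)/def2-SVP to ωB97M-V/def2-TZVP//B3LYP-D3(BJ)/def2-SVP the barrier, counted from the reactant at its lowest located minimum, rises by 7.1 kcal/mol; both barriers are in electronic energy in the gas phase.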